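Three bonds have to be made or broken in `CC(C)(F)[C:5]#[CH:3].C[S:2][OH:9]>>CC(C)(F)/[CH:5]=[CH:3]/[S@:2](C)=[O:9]`: C5-H9 and C3-S2 form, and O9-H9 breaks. On the alkyne, C3 is the terminal carbon and carries its own hydrogen, while C5 carries the carbon with the fluorine and the two methyl groups. On the other partner, S2 carries a methyl group and O9, and O9 carries H9.

Each alkyne carbon takes up one new bond: the hydrogen H9 goes to the inner carbon C5, and the sulfur S2 goes to the outer carbon C3. In the drawn product C3 and C5 each carry one hydrogen, and C5-C3 is a double bond, where the alkyne has a triple bond. O9 stays on S2, now drawn with a double bond to it, and S2 then holds the methyl group, O9 and C3. The step drawn here, read from left to right, is a syn addition of a sulfenic acid to an alkyne over five centres, giving the vinyl sulfoxide.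

Two conventions hold for everything that comes. Energies are given in electronic energy at B3LYP-D3(BJ)/def2-SVP in the gas phase and a barrier is counted from the complex of the two partners, unless something else is named. Bond orders are Wiberg bond orders in the IAO basis.

The atoms to watch are H9, which has to pass from O9 to C5, and S2, which has to reach C3. Where along the stretch in which these bonds change does the transition state lie? 49% of the stretch of the path in which the bonds change lies before the transition state.

What do C5-H9, C3-S2 and O9-H9 measure at this point of the path? Once 49% of the stretch of the path in which the bonds change lies behind, the electronic energy at B3LYP-D3(BJ)/def2-SVP in the gas phase has come to 15.5 kcal/mol above the complex of the two partners; C5-H9 measures 1.52 Å (bond order 0.30), C3-S2 measures 2.34 Å (0.42), O9-H9 measures 1.11 Å (0.57).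

How high is the barrier of the step? The calculation gives a barrier of 15.5 kcal/mol at B3LYP-D3(BJ)/def2-SVP in the gas phase, in electronic energy, above the complex of the two partners. Beside it stands a barrier of 17.8 kcal/mol at ωB97M-V/def2-TZVP//B3LYP-D3(BJ)/def2-SVP in the gas phase, in electronic energy, above the complex of the two partners.

How far have the bond changes come at the transition state? Judged by how far the bond changes have come at the transition state, 37% on average (under 40% early, over 60% late), the transition state is early; the per cent of the stretch says where it lies on the way, which is another measure.

Which of the three bonds has come furthest there? At the transition state, C5-H9 is less advanced than C3-S2, and at the transition state, C3-S2 is further along than O9-H9. O9-H9 and C5-H9 are about equally far along at the transition state.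

Do O9-H9 and C5-H9 change one after the other or side by side? Along the path O9-H9 and C5-H9 change together. Along the path the bonds change in one stage.

At which point of the stretch does each bond reach the middle of its change? C5-H9 has made half of its change by 53% of the stretch of the path in which the bonds change, C3-S2 has made half of its change by 50% of that stretch, and O9-H9 has made half of its change by 52% of that stretch.

Further along the path, what do C5-H9, C3-S2 and O9-H9 measure? Once 99% of the stretch of the path in which the bonds change lies behind, the electronic energy at B3LYP-D3(BJ)/def2-SVP in the gas phase has come to 12.2 kcal/mol below the complex of the two partners; C5-H9 measures 1.10 Å (bond order 0.86), C3-S2 measures 1.87 Å (0.83), O9-H9 measures 1.91 Å (0.06). At 99% of that stretch the path is not yet at its end: the energy there lies 8.2 kcal/mol above the minimum at the product end of the path. The step has a reaction energy of -20.4 kcal/mol at B3LYP-D3(BJ)/def2-SVP in the gas phase, in electronic energy, between the minima at the two ends of the path. A basis as small as def2-SVP describes oxidised sulfur poorly. B3LYP-D3(BJ)/def2-SVP puts this step's reaction energy too high: on the same geometries ωB97M-V/def2-TZVP gives -28.3 kcal/mol.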